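`COC(=O)[C:8](=[CH2:3])[CH2:7][O:1][S@:9](=O)c1ccccc1`

What happens to this rearrangement when the group on C8 is changed from methoxy to methoxycarbonyl?

Let us begin with what stays the same in both reactions. Each starts from the same skeleton: a benzene ring on S9, O1 linking S9 to C7, and C8 joining C7 to the methylene end C3. Here are the two reactions, the methoxycarbonyl member as `COC(=O)[C:8](=[CH2:3])[CH2:7][O:1][S@:9](=O)c1ccccc1>>COC(=O)[C:8]([CH2:3][S:9](=O)(c1ccccc1)=[O:1])=[CH2:7]` and the methoxy member as `CO[C:8](=[CH2:3])[CH2:7][O:1][S@:9](=O)c1ccccc1>>CO[C:8]([CH2:3][S:9](=O)(c1ccccc1)=[O:1])=[CH2:7]`.

In both, C3-S9 forms and C7-O1 breaks. C3-C8 drops to a single bond, and C8-C7 and O1-S9 each rise to a double bond. At the transition state the reacting atoms form a ring of five atoms: C3, C8, C7, O1 and S9.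

The one change sits on C8. That atom neither gains nor loses a neighbour, but it stands next to C3, which gains S9, and next to C7, which loses O1. So there are two things to ask: how high is the barrier with each group, and what does each transition state look like?

Take the energy now. The level is ωB97M-V/def2-TZVP//B3LYP-D3(BJ)/def2-SVP in the gas phase, the energies are given in electronic energy and a barrier is counted from the reactant at its lowest located minimum, unless something else is named. For this pair, going from the methoxy member to the methoxycarbonyl member lowers the barrier in electronic energy above the reactant at its lowest located minimum at ωB97M-V/def2-TZVP//B3LYP-D3(BJ)/def2-SVP in the gas phase by 9.5 kcal/mol, from 42.5 kcal/mol to 33.0 kcal/mol.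

Now look at C3-S9, the bond that forms at one neighbour of C8. How long is it at the transition state? C3-S9 at the transition state of the methoxy member, 2.61 Å, is longer than that bond at the transition state of the methoxycarbonyl member, 2.39 Å. To follow its progress we need a measure: bond orders are Wiberg bond orders in the IAO basis, at B3LYP-D3(BJ)/def2-SVP. How far has C3-S9 come? The share of its change in bond order that C3-S9 has made at the transition state of the methoxycarbonyl member, 42%, is larger than that at the transition state of the methoxy member, 25%.

Then comes C7-O1, the bond that breaks at the other neighbour of C8. C7-O1 at the transition state of the methoxycarbonyl member, 1.94 Å, is shorter than that bond at the transition state of the methoxy member, 2.06 Å. Its progress is the next thing to read: the share of its change in bond order that C7-O1 has made at the transition state of the methoxycarbonyl member, 52%, is smaller than that at the transition state of the methoxy member, 62%.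

Within the methoxy member the two bonds can be set against each other: at the transition state of the methoxy member, C7-O1 is further along than C3-S9.

Where on the path does the saddle point stand? The transition state is central in both members.

And where does the step end? The reaction energy in electronic energy between the reactant and the product, each at its lowest located minimum at ωB97M-V/def2-TZVP//B3LYP-D3(BJ)/def2-SVP in the gas phase for the methoxy member, -11.7 kcal/mol, and that for the methoxycarbonyl member, -12.7 kcal/mol, are about the same.

Does the barrier go along with the C3-S9 distance at the transition state? In this pair the lower barrier in electronic energy above the reactant at its lowest located minimum at ωB97M-V/def2-TZVP//B3LYP-D3(BJ)/def2-SVP in the gas phase goes with the shorter C3-S9 distance at the transition state.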